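`CC(=O)[C:7]#[N+:2][O-:5].C/[N:1]=[CH:4]/CC(F)(F)F`

The bonds to be made and broken lie among five labelled atoms, C7, N2, O5, N1 and C4, in this reaction: `CC(=O)[C:7]#[N+:2][O-:5].C/[N:1]=[CH:4]/CC(F)(F)F>>CC(=O)[C:7]1=[N:2][O:5][C@@H:4](CC(F)(F)F)[N:1]1C`.

The step drawn here, read from left to right, is a 1,3-dipolar cycloaddition of a nitrile oxide to an imine.

What are the two molecules? The nitrile oxide is `CC(=O)[C:7]#[N+:2][O-:5]`. Its carbon C7 carries an acetyl group on one side and a triple bond to N2 on the other. N2 bears a formal positive charge, and O5, joined to N2 by a single bond, bears a formal negative charge. The imine is `C/[N:1]=[CH:4]/CC(F)(F)F`. Its nitrogen N1 carries a methyl group and a double bond to C4. C4 carries one hydrogen and a methylene group, and that methylene group carries a trifluoromethyl group.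

Which bonds are new? C7-N1 forms, and O5-C4 forms. Each joins an end of the nitrile oxide to an end of the imine. No bond is lost in the step as drawn.

Which bonds keep their atoms? C7-N2 drops from a triple to a double bond, and N1-C4 drops to a single bond. N2-O5 is drawn as a single bond on both sides of the arrow, and the formal charges on N2 and O5 are gone from the product as drawn.

What shape do the reacting atoms take at the saddle point? They form a ring of five atoms: C7, N2, O5, C4 and N1.

What is new in the product? `CC(=O)[C:7]1=[N:2][O:5][C@@H:4](CC(F)(F)F)[N:1]1C` holds a five-membered ring, closed by the two new bonds. C7 now bears N1 beside its acetyl group, N1 is bound to three carbons, and C4, now bound to O5, is a stereocentre.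

Both barriers are electronic energies in the gas phase, counted from the separated molecules, on geometries from B3LYP-D3(BJ)/def2-SVP. At B3LYP/def2-SVP this step's barrier is 12.6 kcal/mol, at B3LYP-D3(BJ)/def2-SVP 4.2 kcal/mol: a move by -8.4 kcal/mol. Over 57 steps of the class, computed alike, that change has a median of -7.9 kcal/mol; its middle eight tenths run from -9.2 kcal/mol to -5.7 kcal/mol: this step lies inside that span. For a next step of this class computed alike: add the class's median to the barrier at B3LYP/def2-SVP and allow for 2.2 kcal/mol: in eight of ten or more of these steps the sum lay that near the barrier at B3LYP-D3(BJ)/def2-SVP. For this step too the sum came within the allowance: 4.7 kcal/mol, 0.5 kcal/mol from its barrier at B3LYP-D3(BJ)/def2-SVP; without the median added the miss is 8.4 kcal/mol; this step is itself among the 57 steps counted.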